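Which bonds are new and which are gone across `O=[C:9]=[CH:7]/[CH:5]=[C:4](/C(F)(F)F)[CH:6]=[CH2:3]>>O=[C:9]1[CH2:3][CH:6]=[C:4](C(F)(F)F)[CH:5]=[CH:7]1`? C9 is the central carbon of the ketene unit, carrying the oxygen, and C3 is the methylene end of the chain. The trifluoromethyl group sits on C4, two carbons along the chain from C3, and C7, next to C9, carries one hydrogen. As drawn, from left to right, this step is a six-electron ring closure of a dienylketene to a cyclohexa-2,4-dienone. The left side is one open-chain molecule, the dienylketene, with six carbons in a row from C9 to C3 and three carbon-carbon double bonds along them: C9-C7, C5-C4 and C6-C3. The right side is again one molecule, a ring of six carbons, with the carbonyl group at C9 and a methylene group at C3. The one new bond is C9-C3, and it closes the ring. No pair of bonded atoms comes apart. C9-C7 drops to a single bond, C5-C4 drops to a single bond, and C6-C3 drops to a single bond. C7-C5 rises to a double bond, and C4-C6 rises to a double bond. In the ring, C3 lies between the carbonyl carbon C9 and C6. A single level serves throughout, B3LYP-D3(BJ)/def2-SVP in the gas phase, for geometries and harmonic frequencies too; in this class one molecule becomes another; both reaction energies are differences between the reactant and the product, each at its lowest located minimum, product side less reactant side. A correction of +1.7 kcal/mol leads from this step's reaction energy of -24.9 kcal/mol in electronic energy to -23.2 kcal/mol with zero-point energy. Zero-point energy is what vibrations hold even at absolute zero; as many molecules leave as entered, and what changes is how stiff the vibrations are. Taking every class together, over 14,077 computed steps in which one molecule becomes another, none larger than 26 non-hydrogen atoms, around a median of 0.0 kcal/mol, four in five of the corrections lie from -0.9 kcal/mol to +1.8 kcal/mol; for any such step of a class not counted here the electronic reaction energy stands as the estimate; margin 1.8 kcal/mol. Among 127 counted steps of this class the median correction is +1.8 kcal/mol; +1.6 kcal/mol to +2.3 kcal/mol holds four in five; the step told here stands inside that range. With the class known, add 1.8 kcal/mol to a further step's electronic reaction energy to get the one with zero-point energy, with a margin of 0.5 kcal/mol, as far as that range reaches from the median; such a margin covers the correction alone and says nothing of how accurate either reaction energy is. This step by the coarser rule: -24.9 kcal/mol unchanged, against -23.2 kcal/mol from the calculation, a gap of 1.7 kcal/mol, inside that rule's margin of 1.8 kcal/mol. Worked with the class's median, -24.9 kcal/mol plus 1.8 kcal/mol comes to -23.1 kcal/mol, 0.1 kcal/mol from the computed -23.2 kcal/mol, inside the class's margin of 0.5 kcal/mol; of the two the class's rule lands nearer.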